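`CC[N+:5](=[CH2:9])[O-:7].COC(OC)[C:2]#[C:1]C`

Notes for later. The ring of atoms in which the bonds change has five members: C9, N5, O7, C1 and C2. Going round it, three links are already there on the left side of the drawing: C9 to N5, N5 to O7, and C1 to C2. The two gaps are C9 to C2 and O7 to C1. The whole reaction as drawn: `CC[N+:5](=[CH2:9])[O-:7].COC(OC)[C:2]#[C:1]C>>CC[N:5]1[CH2:9][C:2](C(OC)OC)=[C:1](C)[O:7]1`.

As drawn, from left to right, this step is a 1,3-dipolar cycloaddition of a nitrone to an alkyne.

Take the left-hand molecule alone, `CC[N+:5](=[CH2:9])[O-:7]`. C9 is a methylene end, doubly bonded to N5. N5 also carries the ethyl group and O7, and formally N5 is positive and O7 negative. The other molecule, `COC(OC)[C:2]#[C:1]C`, has its triple bond between C2 and C1. C1 carries a methyl group. C2 carries a carbon with two methoxy groups and one hydrogen. The two ends of the triple bond carry different groups, and the labels say which end meets which atom.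

On the right stands `CC[N:5]1[CH2:9][C:2](C(OC)OC)=[C:1](C)[O:7]1`, with a five-membered ring as drawn. Two bonds form: C9-C2 and O7-C1. C9-N5 drops to a single bond. C2-C1 is drawn triple on the left and double on the right. In the drawn ring, C1 holds the methyl group and O7, while C2 holds the methoxy-bearing carbon and C9. N5 keeps its ethyl group.

Two conventions to keep in mind. Unless something else is named, barriers are counted from the complex of the two partners and given in electronic energy, in the gas phase, at B3LYP-D3(BJ)/def2-SVP. Bond orders are Wiberg bond orders in the IAO basis and charges are IAO charges.

Now the two gaps, C9 to C2 and O7 to C1. How long are C9-C2 and O7-C1 on the reactant side of the stretch? The point at 3% of the stretch of the path in which the bonds change has an electronic energy at B3LYP-D3(BJ)/def2-SVP in the gas phase of 8.8 kcal/mol above the complex of the two partners, with 2.69 Å for C9-C2 (bond order 0.06), 2.54 Å for O7-C1 (0.06).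

Next, the saddle point. Where does the transition state lie? The transition state lies at 44% of the stretch of the path in which the bonds change. How high is it? The climb comes out as a 16.4 kcal/mol barrier in electronic energy above the complex of the two partners at B3LYP-D3(BJ)/def2-SVP in the gas phase. Beside it stands an 18.7 kcal/mol barrier in electronic energy above the complex of the two partners at ωB97M-V/def2-TZVP//B3LYP-D3(BJ)/def2-SVP in the gas phase. Is this transition state early or late? Early or late is judged here by the bond orders: on average the two forming bonds have come 31% of their way at the transition state (early under 40%, late over 60%), which makes it early; the place on the way, in per cent of the stretch, is a second measure. The path runs in one stage.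

Back to C9 and C2, and to O7 and C1. How long are C9-C2 and O7-C1 on the product side of the stretch? The point at 98% of the stretch of the path in which the bonds change has an electronic energy at B3LYP-D3(BJ)/def2-SVP in the gas phase of 26.1 kcal/mol below the complex of the two partners, with 1.56 Å for C9-C2 (bond order 0.96), 1.45 Å for O7-C1 (0.98).

At 98% of that stretch the path is not yet at its end: the energy there lies 15.8 kcal/mol above the minimum at the product end of the path. The calculation gives a -41.9 kcal/mol reaction energy in electronic energy between the minima at the two ends of the path at B3LYP-D3(BJ)/def2-SVP in the gas phase.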